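`CC(=O)OC[C:9](=[O:8])[CH:6]=[C:4]=[O:3].[CH:7]#[CH:10]>>CC(=O)OC[c:9]1[o:8][cH:7][cH:10][c:4](=[O:3])[cH:6]1`

`C1CCC([C:9]([CH:6]=[C:4]=[O:3])=[O:8])C1.[CH:7]#[CH:10]>>C1CCC([c:9]2[cH:6][c:4](=[O:3])[cH:10][cH:7][o:8]2)C1`

Read from left to right, both reactions drawn here are of one class: each is a [4+2] cycloaddition of an alpha-oxoketene with an alkyne to a 4H-pyran-4-one.

Same in the acetoxymethyl member and the cyclopentyl member: the alkyne is plain ethyne, with one hydrogen on each of C7 and C10, and the other molecule holds a ketene unit running O3, C4, C6, where C6 is joined to the ketone carbon C9 and C9 bears O8. Two bonds form, O8-C7 and C4-C10, and they close a six-membered ring of O8, C9, C6, C4, C10 and C7. No bond breaks as drawn. In the same step, O8-C9 drops to a single bond, C6-C4 drops to a single bond, and C9-C6 rises to a double bond. C7-C10 is a triple bond in ethyne and a double bond in the ring.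

The one change is the group on C9. In the acetoxymethyl member it is a methylene carrying the oxygen of an acetate ester; in the cyclopentyl member it is a saturated five-membered carbon ring, attached through one ring carbon. C9 forms no new bond itself, but it sits directly next to O8, which does. Each product is the six-membered ring with O3 as the carbonyl oxygen on C4 and the group still on C9, beside ring oxygen O8.

The barriers are given in electronic energy, in the gas phase; gaps of 1.0 kcal/mol or less are left uncalled; the energies at both levels rest on the geometries optimised at B3LYP-D3(BJ)/def2-SVP; either member's barrier starts from the separated molecules.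

At M06-2X/def2-TZVP, the acetoxymethyl member has a barrier of 23.5 kcal/mol and the cyclopentyl member one of 24.7 kcal/mol: the acetoxymethyl member has the lower barrier, by 1.2 kcal/mol.

The barriers at ωB97M-V/def2-TZVP are 22.5 kcal/mol for the acetoxymethyl member and 23.5 kcal/mol for the cyclopentyl member; the gap, 1.0 kcal/mol, is too close to call.

The acetoxymethyl member's barrier moves by -1.0 kcal/mol from M06-2X/def2-TZVP to ωB97M-V/def2-TZVP, the cyclopentyl member's by -1.2 kcal/mol; with its sign, as the cyclopentyl member's barrier less the acetoxymethyl member's, the gap reads +1.2 kcal/mol and then +1.0 kcal/mol: a move of 0.2 kcal/mol.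

With 333 pairs of 229 reactions of this class counted, the same change of level moves a barrier by 0.9 kcal/mol in the median and a pair's gap by 0.3 kcal/mol, sizes without sign; eight of ten gaps move by 0.5 kcal/mol or less; where the gap is called at M06-2X/def2-TZVP, in 231 pairs, the order holds at ωB97M-V/def2-TZVP in 212, turns in none and is too close to call in 19; this pair is among those counted.

With a further pair of the class in view, carry the gap over from M06-2X/def2-TZVP to ωB97M-V/def2-TZVP unchanged and allow 0.5 kcal/mol, which covers eight cases of ten; the barriers themselves move at least twice as far: 0.9 kcal/mol in the median against 0.3 kcal/mol; what is counted is what the change of level does to a pair's gap, not the error of either level.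

Worked on this pair: a move of 0.2 kcal/mol, within the allowance of 0.5 kcal/mol; the order of the two is called at M06-2X/def2-TZVP and too close to call at ωB97M-V/def2-TZVP.

How often such an estimate holds was counted on some computed cases of the class; for further cases it may hold less often.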